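Notes to self on what the barrier means for this cycloaddition: `C/[N+:3]([CH2-:2])=[CH:7]\C#N.C[Si](C)(C)[C:5]#[CH:6]>>C[Si](C)(C)[C:5]1=[CH:6][CH2:2][N:3](C)[C@@H:7]1C#N`.

Start with the drawn structures. In `C/[N+:3]([CH2-:2])=[CH:7]\C#N` the nitrogen N3 carries a formal positive charge and a methyl group. On one side of it sits the methylene end C2 with the formal negative charge, on the other side C7, which bears a hydrogen and the cyano group. In `C[Si](C)(C)[C:5]#[CH:6]` the triple bond joins C5, which holds the trimethylsilyl group, to C6, which holds only a hydrogen. The product `C[N:3]1[CH2:2][CH:6]=[C:5]([Si](C)(C)C)[C@H:7]1C#N` is a five-membered ring. To get there, C7-C5 forms and C2-C6 forms. That puts the silyl carbon next to the carbon with the cyano group.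

There is one saddle point here, yet its height depends on how I quote it. From which zero is it counted? How does the number change when the level changes on the same geometries?

Convention before any energy: the level is ωB97M-V/def2-TZVP//B3LYP-D3(BJ)/def2-SVP in the gas phase and the energies are given in electronic energy, unless something else is named; a barrier is counted from the separated molecules.

With that convention the saddle point has a barrier of -0.2 kcal/mol in electronic energy above the separated molecules at ωB97M-V/def2-TZVP//B3LYP-D3(BJ)/def2-SVP in the gas phase.

What does the same saddle point look like from a second starting point? For that one the calculation finds a barrier of 6.1 kcal/mol in electronic energy above the complex of the two partners at ωB97M-V/def2-TZVP//B3LYP-D3(BJ)/def2-SVP in the gas phase.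

Now the levels. Keeping the structures of the saddle point and of the minima on both sides as B3LYP-D3(BJ)/def2-SVP gave them, the barrier in electronic energy above the separated molecules in the gas phase is -3.9 kcal/mol at B3LYP-D3(BJ)/def2-SVP, -0.9 kcal/mol at B3LYP-D3(BJ)/def2-TZVP, -2.5 kcal/mol at PBE0-D3(BJ)/def2-TZVP and -0.2 kcal/mol at ωB97M-V/def2-TZVP. Taking the shifts against the level of the geometry one at a time, going from B3LYP-D3(BJ)/def2-SVP to B3LYP-D3(BJ)/def2-TZVP//B3LYP-D3(BJ)/def2-SVP, in electronic energy in the gas phase, raises the barrier, counted from the separated molecules, by 3.0 kcal/mol. Changing the functional as well, going from B3LYP-D3(BJ)/def2-SVP to PBE0-D3(BJ)/def2-TZVP//B3LYP-D3(BJ)/def2-SVP, in electronic energy in the gas phase, raises the barrier, counted from the separated molecules, by 1.4 kcal/mol.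

How far apart do the two zeros lie at the level of the geometry itself? Counted from the complex of the two partners the barrier in electronic energy at B3LYP-D3(BJ)/def2-SVP in the gas phase is 8.6 kcal/mol higher than counted from the separated molecules. Keep basis-set superposition in mind: with a double-zeta basis, partners that sit close use each other's basis functions, so the complex and the saddle point both come out a few kcal/mol too low relative to the separated molecules.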